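For the step `C[C:9]([CH3:3])=[C:2](C)[C:4](C(F)(F)F)=[O:7]>>C[C:9](=[CH2:3])/[C:2](C)=[C:4](/C(F)(F)F)[OH:7]`, which bonds change, and how high is the barrier?

C3 is a methyl carbon that carries H3 and sits on C9. C9 bears a second methyl group and is double-bonded to C2. C2 bears a methyl group of its own and is joined to C4, the carbonyl carbon. C4 bears the trifluoromethyl group and is double-bonded to O7. The drawn product has the former H3 on O7 and a methylene end at C3. So H3-C3 breaks and H3-O7 forms. C3-C9 rises to a double bond, C2-C4 rises to a double bond, C9-C2 drops to a single bond and C4-O7 drops to a single bond.

As drawn, from left to right, this step is a [1,5] sigmatropic shift of hydrogen from a methyl group, cis to the carbonyl group, to the oxygen of an enone or enal, giving a dienol.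

The forecaster reasoned that the shift would be costly because H3 would have to leave a strong, nonpolar bond to C3. The forecaster argued that the trifluoromethyl group would make O7 a somewhat poorer acceptor of H3. The forecaster assumed that the dienol would lie above the reactant in energy, so the transition state should be late. That transition state should come past the midpoint of the path, with H3-C3 largely broken and H3-O7 substantially made. The forecaster judged that H3-C3 would change slightly before H3-O7. The hydrogen motion and the electronic reorganization should be coupled, so the path should run smoothly in one stage through a single saddle.

The level is B3LYP-D3(BJ)/def2-SVP in the gas phase, the energies are given in electronic energy and a barrier is counted from the minimum at the reactant end of the path, unless something else is named. Bond orders are Wiberg bond orders in the IAO basis.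

Where does the transition state lie? The transition state comes at 43% of the stretch of the path in which the bonds change. The atoms to look at here are H3, C3 and O7: 43% of the way along the stretch of the path in which the bonds change, the electronic energy at B3LYP-D3(BJ)/def2-SVP in the gas phase lies 26.1 kcal/mol above the minimum at the reactant end of the path; H3-O7 measures 1.24 Å (bond order 0.42), H3-C3 measures 1.38 Å (0.43). On the position of this saddle, the blind forecast that the transition state would be late does not hold: early or late is judged here by the bond orders: on average the two forming and breaking bonds have come 53% of their way at the transition state (early under 40%, late over 60%), which makes it central; the place on the way, in per cent of the stretch, is a second measure.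

How far have H3-C3 and H3-O7 come at this saddle? H3-C3 and H3-O7 are about equally far along at the transition state. As to the sequence of the two, the blind forecast that H3-C3 would change before H3-O7 along the path stays open: the calculation does not settle it. The forecast that the path would run in one stage holds: the path has a single stage.

How high is the barrier? The calculation gives a barrier that comes to 29.2 kcal/mol above the minimum at the reactant end of the path, in electronic energy at ωB97M-V/def2-TZVP//B3LYP-D3(BJ)/def2-SVP in the gas phase. Beside it stands a barrier that comes to 26.1 kcal/mol above the minimum at the reactant end of the path, in electronic energy at B3LYP-D3(BJ)/def2-SVP in the gas phase. The blind forecast of 33.0 kcal/mol for the barrier in electronic energy above the minimum at the reactant end of the path at B3LYP-D3(BJ)/def2-SVP in the gas phase turned out 6.9 kcal/mol too high.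

The bonds to look at next are H3-O7 and H3-C3: 100% of the way along the stretch of the path in which the bonds change, the electronic energy at B3LYP-D3(BJ)/def2-SVP in the gas phase lies 14.0 kcal/mol above the minimum at the reactant end of the path; H3-O7 measures 0.98 Å (bond order 0.76), H3-C3 measures 1.89 Å (0.07). The path goes on beyond the point at 100% of that stretch: the energy there is still 4.3 kcal/mol above the minimum at the product end of the path. The step carries a 9.7 kcal/mol reaction energy between the minima at the two ends of the path, in electronic energy at B3LYP-D3(BJ)/def2-SVP in the gas phase.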